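`Fc1ccc([C:4]#[N+:5][CH2-:9])cc1.Fc1ccc([C:2]#[CH:6])cc1>>Fc1ccc([C:4]2=[N:5][CH2:9][C:2](c3ccc(F)cc3)=[CH:6]2)cc1`

`Fc1ccc([C:4]#[N+:5][CH2-:9])cc1.COB(OC)[C:2]#[CH:6]>>COB(OC)[C:2]1=[CH:6][C:4](c2ccc(F)cc2)=[N:5][CH2:9]1`

Read from left to right, both reactions drawn here are of one class: each is a 1,3-dipolar cycloaddition of a nitrile ylide to an alkyne.

The single change between the two structures is the group on C2 of the alkyne: a 4-fluorophenyl ring in the 4-fluorophenyl member, and a boron atom carrying two methoxy groups in the dimethoxyboryl member. The nitrile ylide is the same molecule in both reactions. Its methylene carbon C9 is bonded to N5, and a triple bond joins N5 to C4, which carries a 4-fluorophenyl ring of its own. As drawn, N5 has a formal positive charge and C9 a formal negative charge. The alkyne is terminal: C6 bears a hydrogen atom, and C2 bears the group that differs. In each reaction two bonds form, C4-C6 and C9-C2, and none breaks as drawn. The triple bond C6-C2 becomes a double bond. The group that differs stands directly on a reacting atom: C2 is one end of the new bond C9-C2. Each product is a five-membered ring of C4, N5, C9, C2 and C6, with one nitrogen atom in the ring. It has a carbon-nitrogen double bond between C4 and N5, a carbon-carbon double bond between C6 and C2, and C9 as a ring methylene. The aryl ring stays on C4, and the group that differs stays on C2.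

No lower barrier is named where the two lie within 1.0 kcal/mol; either member's barrier starts from the separated molecules; both levels are asked on one set of geometries, optimised at B3LYP-D3(BJ)/def2-SVP; the numbers compared are electronic energies in the gas phase.

The 4-fluorophenyl member's barrier stands at 9.0 kcal/mol and the dimethoxyboryl member's at 3.5 kcal/mol at M06-2X/def2-TZVP: the dimethoxyboryl member has the lower one, by 5.5 kcal/mol.

For the 4-fluorophenyl member the barrier at ωB97M-V/def2-TZVP is 8.7 kcal/mol, for the dimethoxyboryl member it is 3.4 kcal/mol, a gap of 5.3 kcal/mol with the dimethoxyboryl member as the lower.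

The barriers move by -0.3 kcal/mol for the 4-fluorophenyl member and by -0.1 kcal/mol for the dimethoxyboryl member between M06-2X/def2-TZVP and ωB97M-V/def2-TZVP; the dimethoxyboryl member's barrier less the 4-fluorophenyl member's makes a gap of -5.5 kcal/mol before the change and of -5.3 kcal/mol after, a move of 0.2 kcal/mol.

For the 173 pairs counted in this class, which 185 reactions make up, by size, the median move is 0.4 kcal/mol for a barrier and 0.2 kcal/mol for a gap, and eight gaps of ten move by 0.3 kcal/mol or less; counted over the 101 pairs whose gap is called at M06-2X/def2-TZVP: the same order at ωB97M-V/def2-TZVP in 97, the other order in none, too close to call in 4; this pair is one of those counted.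

As for a further pair of this class, take the gap at M06-2X/def2-TZVP as the estimate of the gap at ωB97M-V/def2-TZVP, usually to within 0.3 kcal/mol; the barriers themselves move at least twice as far: 0.4 kcal/mol in the median against 0.2 kcal/mol; none of these numbers says how accurate either level is.

This pair's own move of the gap, 0.2 kcal/mol, lies within the 0.3 kcal/mol of eight in ten; the dimethoxyboryl member has the lower barrier at M06-2X/def2-TZVP and at ωB97M-V/def2-TZVP alike: the order holds.

How often such an estimate holds was counted on some computed cases of the class; for further cases it may hold less often.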